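This case concerns a single fork. The sulfonyl azide `CS(=O)(=O)[N:9]=[N+:3]=[N-:1]` and the alkene `C[C:4](C)=[CH2:2]` can join in two orientations, and the same atoms take part in each. The azide presents two ends: N9, which carries the methanesulfonyl group, and the terminal N1, with N3 between them. The alkene also presents two ends: C4, which carries both methyl groups, and the methylene end C2. Each orientation forms two new bonds and closes a ring of five atoms.

The path named substituted carbon at substituted nitrogen is drawn as `CS(=O)(=O)[N:9]=[N+:3]=[N-:1].C[C:4](C)=[CH2:2]>>CS(=O)(=O)[N:9]1[N:3]=[N:1][CH2:2][C:4]1(C)C`. Here N9-C4 forms and N1-C2 forms, and the product is `CC1(C)CN=NN1S(C)(=O)=O`. The path named substituted carbon at terminal nitrogen is drawn as `CS(=O)(=O)[N:9]=[N+:3]=[N-:1].C[C:4](C)=[CH2:2]>>CS(=O)(=O)[N:9]1[N:3]=[N:1][C:4](C)(C)[CH2:2]1`. Here N9-C2 forms and N1-C4 forms, and the product is `C[C:4]1(C)[CH2:2][N:9](S(C)(=O)=O)[N:3]=[N:1]1`. In both products N9 keeps the methanesulfonyl group and N3 stands in the ring between N9 and N1. In both, N9-N3 drops to a single bond and C4-C2 drops to a single bond. The paths differ in which nitrogen meets which carbon.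

Three questions remain open. How far has each new bond come at each transition state? How high is each barrier? In what do the two transition states differ?

In both transition states the reacting atoms form a ring of five atoms. The first question needs a measure of bonding, and here the charges are IAO charges and the bond orders are of Wiberg's kind, in the IAO basis, at B3LYP-D3(BJ)/def2-SVP. Each new bond has a progress of its own. N9-C4 has covered 25% of the way to its product bond order at the transition state of the substituted carbon at substituted nitrogen path, and N1-C2 has covered 38% of the way to its product bond order. In the other orientation, N9-C2 has covered 33% of the way to its product bond order at the transition state of the substituted carbon at terminal nitrogen path, and N1-C4 has covered 35% of the way to its product bond order. As for the place of these structures along the reaction coordinate, the transition state is early in both paths.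

The second question concerns energies, and for these unless the sentence names something else, read every energy as electronic energy at ωB97M-V/def2-TZVP on geometries from B3LYP-D3(BJ)/def2-SVP in the gas phase and every barrier as measured from the separated molecules. In the calculation, from the substituted carbon at terminal nitrogen path to the substituted carbon at substituted nitrogen path the barrier in electronic energy above the separated molecules at ωB97M-V/def2-TZVP//B3LYP-D3(BJ)/def2-SVP in the gas phase goes down by 2.9 kcal/mol, from 20.7 kcal/mol to 17.8 kcal/mol. For the fork as posed, the substituted carbon at substituted nitrogen path is favoured over the substituted carbon at terminal nitrogen path, of the paths computed. The same pair of structures has a second pair of barriers: the barrier in electronic energy above the separated molecules at B3LYP-D3(BJ)/def2-SVP in the gas phase on the substituted carbon at substituted nitrogen path, 10.2 kcal/mol, is lower than that on the substituted carbon at terminal nitrogen path, 13.8 kcal/mol. And the two products? The reaction energy in electronic energy between the separate, relaxed molecules of the two sides at ωB97M-V/def2-TZVP//B3LYP-D3(BJ)/def2-SVP in the gas phase on the substituted carbon at terminal nitrogen path, -31.7 kcal/mol, and that on the substituted carbon at substituted nitrogen path, -31.0 kcal/mol, are about the same.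

The third question takes us back to the transition states and to the atoms at which the new bonds form. On the path to the substituted nitrogen, the alkene carbons show 0.11 e on C4 at the transition state of the substituted carbon at substituted nitrogen path and -0.30 e on C2. On the path to the terminal nitrogen, the same two carbons show 0.04 e on C4 at the transition state of the substituted carbon at terminal nitrogen path and -0.25 e on C2. Now the two ends of the azide. At the terminal atom, the charge on N1 at the transition state of the substituted carbon at terminal nitrogen path, -0.12 e, and that at the transition state of the substituted carbon at substituted nitrogen path, -0.11 e, are about the same. At the atom that carries the methanesulfonyl group, the charge on N9 at the transition state of the substituted carbon at substituted nitrogen path, -0.51 e, is more negative than that at the transition state of the substituted carbon at terminal nitrogen path, -0.46 e.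

Does the charge on N9 at the transition state go along with the barrier here?

In this pair the lower barrier in electronic energy above the separated molecules at ωB97M-V/def2-TZVP//B3LYP-D3(BJ)/def2-SVP in the gas phase goes with the more negative charge on N9 at the transition state.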